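Two bonds have to form in `Fc1ccccc1[C:4]#[N+:5][S-:1].CS[C:7]#[C:8]C>>CS[c:7]1[s:1][n:5][c:4](-c2ccccc2F)[c:8]1C`: C4-C8 and S1-C7. I have no bond to break as drawn. I take the left partner now. In `Fc1ccccc1[C:4]#[N+:5][S-:1]`, C4 is triple-bonded to N5, and N5 is bonded to S1. S1 carries the formal negative charge and N5 the formal positive charge. C4 also carries a benzene ring, and that ring has a fluorine on the carbon next to its point of attachment. I take the right partner next. In `C[C:8]#[C:7]SC`, C7 and C8 are joined by a triple bond. C7 carries a methylsulfanyl group and C8 carries a methyl group. So S1 goes to the carbon with the sulfur group, and C4 goes to the carbon with the methyl group. I check the other side of the arrow. The product `CS[c:7]1[s:1][n:5][c:4](-c2ccccc2F)[c:8]1C` holds a five-membered ring. Walking round it, I meet S1, N5, C4, C8 and C7, and C7 closes back onto S1. The methylsulfanyl group is still on C7, the methyl group is still on C8, and the fluorinated ring is still on C4. C4-N5 and C8-C7 both stay inside the ring as bonds between the same atoms. The step drawn here, read from left to right, is a 1,3-dipolar cycloaddition of a nitrile sulfide to an alkyne.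

That settles the atoms. For energies and bond changes I need the calculation, and I fix its ground now. The level is B3LYP-D3(BJ)/def2-SVP in the gas phase and the energies are given in electronic energy, unless something else is named; a barrier is counted from the complex of the two partners. Bond orders are Wiberg bond orders in the IAO basis and charges are IAO charges.

Where does the transition state lie? The transition state lies at 23% of the stretch of the path in which the bonds change. Judged by how far the bond changes have come, the transition state is early. How high does it stand? I get a barrier in electronic energy above the complex of the two partners at B3LYP-D3(BJ)/def2-SVP in the gas phase that comes to 19.2 kcal/mol. Beside it I place a barrier in electronic energy above the complex of the two partners at ωB97M-V/def2-TZVP//B3LYP-D3(BJ)/def2-SVP in the gas phase that comes to 20.5 kcal/mol. The path has a single stage.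

Now I go on along the path, with my eye on C4-C8 and S1-C7. What lengths do they have at the next stop? At 48% of the stretch of the path in which the bonds change the electronic energy at B3LYP-D3(BJ)/def2-SVP in the gas phase is 5.6 kcal/mol above the complex of the two partners, with C4-C8 at 1.88 Å (bond order 0.70), S1-C7 at 2.49 Å (0.58). I stay with the same atoms, C4, C8, S1 and C7. At 99% of that stretch the energy is -49.8 kcal/mol, with C4-C8 at 1.47 Å (bond order 1.17), S1-C7 at 1.86 Å (1.07). The point at 99% of that stretch is not the path's end: its energy stands 17.8 kcal/mol above the minimum at the product end of the path. The step as drawn carries a -67.6 kcal/mol reaction energy in electronic energy between the minima at the two ends of the path at B3LYP-D3(BJ)/def2-SVP in the gas phase. This step's reaction energy is better taken from ωB97M-V/def2-TZVP, which on the same geometries gives -77.4 kcal/mol.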